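Two bonds have to be made in `CC/[CH:2]=[N+:9](/C)[O-:7].C[C:4](C)=[CH:1]C(F)(F)F>>CC[C@H:2]1[N:9](C)[O:7][C:4](C)(C)[C@@H:1]1C(F)(F)F`: C2-C1 and O7-C4. Nothing is drawn as breaking outright. C2-N9 drops to a single bond, and C1-C4 drops to a single bond. The left-hand molecule carries an ethyl group on C2 and a methyl group on N9, with the positive charge on N9 and the negative charge on O7. The right-hand molecule carries two methyl groups on C4 and the trifluoromethyl group on C1. The product is a five-membered ring with nitrogen and oxygen side by side.

As drawn, from left to right, this step is a 1,3-dipolar cycloaddition of a nitrone to an alkene. The transition state in the calculation has the endo shape.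

What number does a chemist quote as the barrier for this pairing? Counted from where? And how far does that number move when the method or the solvent changes?

Ground rules first: unless something else is named, an energy here is an electronic energy at ωB97M-V/def2-TZVP on geometries from B3LYP-D3(BJ)/def2-SVP in the gas phase and a barrier is counted from the separated molecules. On those terms the endo saddle point comes with a barrier of 11.0 kcal/mol above the separated molecules, in electronic energy at ωB97M-V/def2-TZVP//B3LYP-D3(BJ)/def2-SVP in the gas phase.

A second starting point exists: the two partners sitting in the complex they form. The same saddle point then carries a barrier of 19.4 kcal/mol above the complex of the two partners, in electronic energy at ωB97M-V/def2-TZVP//B3LYP-D3(BJ)/def2-SVP in the gas phase.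

How far apart do the two zeros lie with the method that built the geometries? Counted from the complex of the two partners the barrier in electronic energy at B3LYP-D3(BJ)/def2-SVP in the gas phase is 11.2 kcal/mol higher than counted from the separated molecules. One caution: in a basis of this size each partner borrows the other's basis functions once the two are close, which lowers the complex and the transition state by a few kcal/mol against the separated molecules (basis-set superposition).

Now hold the geometries still and swap the method, like putting one sample on different instruments. The barrier in electronic energy above the separated molecules in the gas phase, always with the saddle point and the minima on both sides as optimised at B3LYP-D3(BJ)/def2-SVP, comes to 4.8 kcal/mol at B3LYP-D3(BJ)/def2-SVP, 5.0 kcal/mol at B3LYP-D3(BJ)/6-31G(d), 10.9 kcal/mol at ωB97X-D/6-311+G(d,p), 6.9 kcal/mol at ωB97X-D/def2-SVP and 11.0 kcal/mol at ωB97M-V/def2-TZVP. Each swap can also be read against the method that built the geometries. For the first swap, going from B3LYP-D3(BJ)/def2-SVP to B3LYP-D3(BJ)/6-31G(d)//B3LYP-D3(BJ)/def2-SVP, in electronic energy in the gas phase, moves the barrier, counted from the separated molecules, by 0.2 kcal/mol: the two values count as about the same. For the second, going from B3LYP-D3(BJ)/def2-SVP to ωB97X-D/def2-SVP//B3LYP-D3(BJ)/def2-SVP, in electronic energy in the gas phase, raises the barrier, counted from the separated molecules, by 2.1 kcal/mol. For the third, going from B3LYP-D3(BJ)/def2-SVP to ωB97X-D/6-311+G(d,p)//B3LYP-D3(BJ)/def2-SVP, in electronic energy in the gas phase, raises the barrier, counted from the separated molecules, by 6.1 kcal/mol.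

Last comes the solvent, the one variable here that a synthetic chemist picks by hand. Two solvents appear, each with two continuum models. For the first solvent, going from the gas phase to a conductor-like polarizable continuum model of toluene at B3LYP-D3(BJ)/def2-SVP, in electronic energy, raises the barrier, counted from the separated molecules, by 2.2 kcal/mol, and with its second model, going from the gas phase to the SMD (solvation model based on density) continuum model of toluene at B3LYP-D3(BJ)/def2-SVP, in electronic energy, raises the barrier, counted from the separated molecules, by 2.7 kcal/mol. For the other solvent, going from the gas phase to a conductor-like polarizable continuum model of acetonitrile at B3LYP-D3(BJ)/def2-SVP, in electronic energy, raises the barrier, counted from the separated molecules, by 4.2 kcal/mol, and with its second model, going from the gas phase to the SMD (solvation model based on density) continuum model of acetonitrile at B3LYP-D3(BJ)/def2-SVP, in electronic energy, raises the barrier, counted from the separated molecules, by 3.9 kcal/mol.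

Where does the step lead? The step ends with a reaction energy of -24.7 kcal/mol between the minima at the two ends of the path, in electronic energy at ωB97M-V/def2-TZVP//B3LYP-D3(BJ)/def2-SVP in the gas phase. The other method gives a reaction energy of -19.1 kcal/mol between the minima at the two ends of the path, in electronic energy at B3LYP-D3(BJ)/def2-SVP in the gas phase.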